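Where between open chain and ring does the transition state of `C/[N:5]=[C:9](\c1ccco1)[N-:7][N+:8]#[C:6]c1ccccc1>>C[n:5]1[c:9](-c2ccco2)[n:7][n:8][c:6]1-c1ccccc1` lie? The step drawn here, read from left to right, is a ring closure of an N-imidoyl nitrile imine to a 4H-1,2,4-triazole. In the open chain, N5 bears a methyl group and is double-bonded to C9, which also carries a furan ring and N7. N7 has the formal negative charge and is joined to N8, which has the formal positive charge and is triple-bonded to C6, and C6 bears a phenyl ring. Closing N5 onto C6 gives a five-membered ring of N5, C9, N7, N8 and C6. C6-N5 is the one new bond as drawn. C9-N5 drops to a single bond, N7-C9 rises to a double bond, and C6-N8 goes from triple to double. How long is the new bond at the saddle point, and how far have the bonds around it moved? Charges are IAO charges and bond orders are Wiberg bond orders in the IAO basis, at B3LYP-D3(BJ)/def2-SVP. The optimised structure has C6-N5 at 2.50 Å at the transition state, against C6-N5 at 1.38 Å at the product end of the path. The new bond appears as C6-N5 with a bond order of 0.17 at the transition state, and C6-N5 stands at 11% of its change in bond order. The remaining bonds of the ring show N7-C9 with a bond order of 1.11, C6-N8 with a bond order of 2.19 and C9-N5 with a bond order of 1.68. This is an early transition state. What happens to the charges on the two closing atoms on the way there? The reactant has a charge of 0.08 e on C6 at the reactant end of the path and a charge of -0.36 e on N5. Next to these stand a charge of 0.14 e on C6 at the transition state and a charge of -0.34 e on N5. How high is the climb to this point, and where does the step end? Energies are given in electronic energy at B3LYP-D3(BJ)/def2-TZVP//B3LYP-D3(BJ)/def2-SVP in the gas phase and a barrier is counted from the reactant at its lowest located minimum, unless something else is named. In the calculation, the barrier in electronic energy above the reactant at its lowest located minimum in the gas phase, always with the saddle point and the minima on both sides as optimised at B3LYP-D3(BJ)/def2-SVP, comes to 4.3 kcal/mol at B3LYP-D3(BJ)/def2-SVP, 3.8 kcal/mol at ωB97M-V/def2-TZVP, 4.3 kcal/mol at ωB97X-D/6-311+G(d,p), 4.6 kcal/mol at ωB97X-D/def2-SVP and 4.5 kcal/mol at B3LYP-D3(BJ)/def2-TZVP. The ring closure comes with a -53.8 kcal/mol reaction energy in electronic energy between the reactant and the product, each at its lowest located minimum at B3LYP-D3(BJ)/def2-TZVP//B3LYP-D3(BJ)/def2-SVP in the gas phase. For steps of this kind the more reliable ωB97M-V/def2-TZVP puts the reaction energy about 9 kcal/mol lower than B3LYP-D3(BJ)/def2-TZVP does, which would make it about -63 kcal/mol for this step.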